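In this case the drawn structures already show which groups stand at the reacting atoms: `N#Cc1cccc([C:3]#[N+:1][O-:4])c1.CC(=O)[C:7]#[CH:8]>>CC(=O)[c:7]1[o:4][n:1][c:3](-c2cccc(C#N)c2)[cH:8]1`. On the first partner, C3 carries a benzene ring, and that ring bears a cyano group in the meta position. C3 is bonded to N1, which in turn is bonded to O4; N1 carries the formal positive charge and O4 the formal negative one. On the second partner, a triple bond joins C7 and C8. C7 carries the acetyl group, and C8 carries a hydrogen.

As drawn, from left to right, this step is a 1,3-dipolar cycloaddition of a nitrile oxide to an alkyne.

Two bonds form, C3-C8 and O4-C7. The product contains a ring of five atoms, O4, N1, C3, C8 and C7, and it has no formal charges. The acetyl group remains on C7, the benzene ring with its cyano group remains on C3, and the hydrogen remains on C8.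

The saddle point of this step and the minima on both sides were optimised at B3LYP-D3(BJ)/def2-SVP. The levels M06-2X/def2-TZVP and ωB97X-D/6-311+G(d,p) enter as single points on those geometries. At the saddle point the reacting atoms form a ring of five atoms.

The drawings leave the energies open. What does each change of level do to the barrier, and by how much? How high is the barrier at each of the three levels? What does the reaction energy come to at each?

What follows is electronic energy at B3LYP-D3(BJ)/def2-SVP in the gas phase, with each barrier counted from the separated molecules, wherever nothing else is named. The shifts come ahead of the barriers themselves. For the step to the first of the single-point levels, in electronic energy in the gas phase, the change from B3LYP-D3(BJ)/def2-SVP to M06-2X/def2-TZVP//B3LYP-D3(BJ)/def2-SVP raises the barrier, counted from the separated molecules, by 7.4 kcal/mol. For the step to the second, in electronic energy in the gas phase, the change from B3LYP-D3(BJ)/def2-SVP to ωB97X-D/6-311+G(d,p)//B3LYP-D3(BJ)/def2-SVP raises the barrier, counted from the separated molecules, by 5.4 kcal/mol.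

Now the barriers themselves: the barrier in electronic energy above the separated molecules in the gas phase, always with the saddle point and the minima on both sides as optimised at B3LYP-D3(BJ)/def2-SVP, comes to 7.4 kcal/mol at B3LYP-D3(BJ)/def2-SVP, 14.8 kcal/mol at M06-2X/def2-TZVP and 12.8 kcal/mol at ωB97X-D/6-311+G(d,p).

The two sides of the step remain to be compared. The calculation assigns the step a reaction energy of -86.0 kcal/mol at B3LYP-D3(BJ)/def2-SVP in the gas phase, in electronic energy, between the separate, relaxed molecules of the two sides. Next stands a reaction energy of -84.5 kcal/mol at M06-2X/def2-TZVP//B3LYP-D3(BJ)/def2-SVP in the gas phase, in electronic energy, between the separate, relaxed molecules of the two sides. The third entry is a reaction energy of -86.1 kcal/mol at ωB97X-D/6-311+G(d,p)//B3LYP-D3(BJ)/def2-SVP in the gas phase, in electronic energy, between the separate, relaxed molecules of the two sides.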